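What does it take to close a new ring across a carbonyl group? The step as drawn is `CCC[C:6]#[N+:1][S-:7].c1coc([CH:9]=[O:8])n1>>CCC[C:6]1=[N:1][S:7][O:8][C@@H:9]1c1ncco1`. As drawn, from left to right, this step is a 1,3-dipolar cycloaddition of a nitrile sulfide to a carbonyl group. This way round is one of two ways in which these two partners could add; calculation alone does not settle which way such partners take in an experiment. To keep the two molecules apart by name: partner A is `CCC[C:6]#[N+:1][S-:7]`, which bears N1, C6 and S7, and partner B is `[O:8]=[CH:9]c1ncco1`, which bears O8 and C9.

Start with what the drawing alone can settle. The drawn product holds a new five-membered ring. Two bonds must form, C6-C9 and S7-O8. C9-O8 drops to a single bond, and C6-N1, drawn triple on the left, is drawn double on the right. C6 carries the propyl chain, while C9 carries a hydrogen and a ring containing oxygen and nitrogen. The drawing leaves the rest open. How far apart are the new bonding atoms at the saddle point? Does an intermediate lie on the way? Which partner gives electrons, and what does the reshaping cost?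

Take the geometry. The optimised structure has C6-C9 at 1.95 Å and S7-O8 at 2.38 Å at the transition state, along with a single imaginary frequency of 445i cm-1. Lengths alone give no measure of progress, and a scale is needed for that. By bond order is meant the Wiberg bond order in the IAO basis, by charge the IAO charge, at B3LYP-D3(BJ)/def2-SVP. On that scale, C6-C9 stands at 48% of its change in bond order at the transition state, and S7-O8 stands at 37% of its change in bond order. Where does this place the structure on the path? The saddle point is central, and along the path the bonds change in one stage.

Now the electrons. Partner A has given up 0.27 e of charge at the transition state, and partner B has taken up 0.27 e of charge at the transition state. Which atom of partner A shows this? S7 carries a charge of -0.13 e on S7 at the reactant end of the path and a charge of 0.26 e on S7 at the transition state. The frontier orbitals speak to the same question: the gap from the HOMO of partner A to the LUMO of partner B at B3LYP-D3(BJ)/def2-SVP, 3.3 eV, is smaller than the gap from the HOMO of partner B to the LUMO of partner A at B3LYP-D3(BJ)/def2-SVP, 7.3 eV.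

Energies come next. Here the level is M06-2X/def2-TZVP//B3LYP-D3(BJ)/def2-SVP in the gas phase, energies are told in enthalpy and a barrier is measured from the separated molecules, save where something else is named. What does the reshaping cost each partner? In the calculation, the electronic distortion energy of partner B at B3LYP-D3(BJ)/def2-SVP in the gas phase, 11.2 kcal/mol, is smaller than that of partner A, 23.4 kcal/mol. Opposite that cost stands an electronic interaction energy of -24.4 kcal/mol between the two distorted partners at the transition state at B3LYP-D3(BJ)/def2-SVP in the gas phase.

How high is the climb, then? The calculation gives a barrier that comes to 17.2 kcal/mol above the separated molecules, in enthalpy at M06-2X/def2-TZVP//B3LYP-D3(BJ)/def2-SVP in the gas phase. And where does the step end? Its end point is a reaction energy of -18.5 kcal/mol between the separate, relaxed molecules of the two sides, in enthalpy at M06-2X/def2-TZVP//B3LYP-D3(BJ)/def2-SVP in the gas phase.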